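The bonds to be made and broken can be read off `Cc1ccc([C@@H:3]([CH2:8][SiH2:1]C)[F:9])cc1>>C[SiH2:1][F:9].Cc1ccc([CH:3]=[CH2:8])cc1`: Si1-F9 forms, Si1-C8 breaks and C3-F9 breaks. C8-C3 rises to a double bond. Fluorine leaves C3, the carbon attached to the ring, and ends up on silicon, which starts out bound to the neighbouring carbon C8. The fragments are the fluorosilane `C[SiH2]F` and the alkene `C=Cc1ccc(C)cc1`.

The step drawn here, read from left to right, is a four-centre beta-elimination of a 2-substituted ethylsilane.

A sceptic wants two things settled before accepting any number for this step. What kind of energy is meant, and from which zero is it counted? How far does the answer move when either choice moves?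

The convention comes first: unless something else is named, barriers are counted from the reactant at its lowest located minimum and given in electronic energy, in the gas phase, at ωB97M-V/def2-TZVP//B3LYP-D3(BJ)/def2-SVP. On that footing, how high is the saddle point? The calculation gives a barrier of 30.0 kcal/mol at ωB97M-V/def2-TZVP//B3LYP-D3(BJ)/def2-SVP in the gas phase, in electronic energy, above the reactant at its lowest located minimum.

What happens once the vibrations of the molecule are counted? With zero-point energy included, the computed climb comes to a barrier of 28.3 kcal/mol at ωB97M-V/def2-TZVP//B3LYP-D3(BJ)/def2-SVP in the gas phase, in electronic energy with zero-point energy, above the reactant at its lowest located minimum. The geometry level has its own figure for this correction: going from electronic energy to electronic energy with zero-point energy at B3LYP-D3(BJ)/def2-SVP in the gas phase lowers the barrier, counted from the reactant at its lowest located minimum, by 1.7 kcal/mol.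

What does enthalpy say? The same saddle point carries a barrier of 28.4 kcal/mol at ωB97M-V/def2-TZVP//B3LYP-D3(BJ)/def2-SVP in the gas phase, in enthalpy, above the reactant at its lowest located minimum.

Which figure belongs to free energy? The harmonic treatment returns a barrier of 27.1 kcal/mol at ωB97M-V/def2-TZVP//B3LYP-D3(BJ)/def2-SVP in the gas phase, in free energy (harmonic, 1 atm), above the reactant at its lowest located minimum.

Are the low modes a worry? Treated after Grimme, they give a barrier of 27.8 kcal/mol at ωB97M-V/def2-TZVP//B3LYP-D3(BJ)/def2-SVP in the gas phase, in free energy (low modes after Grimme, 1 atm), above the reactant at its lowest located minimum. At the geometry level, going from electronic energy to free energy (low modes after Grimme, 1 atm) at B3LYP-D3(BJ)/def2-SVP in the gas phase lowers the barrier, counted from the reactant at its lowest located minimum, by 2.2 kcal/mol.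

A free energy also needs a reference: the standard state is the fixed concentration or pressure of each species to which that free energy is referred. What does a change of standard state do to these figures? The harmonic free energy becomes a barrier of 27.1 kcal/mol at ωB97M-V/def2-TZVP//B3LYP-D3(BJ)/def2-SVP in the gas phase, in free energy (harmonic, 1 M), above the reactant at its lowest located minimum. With the low modes after Grimme, the same change leads to a barrier of 27.8 kcal/mol at ωB97M-V/def2-TZVP//B3LYP-D3(BJ)/def2-SVP in the gas phase, in free energy (low modes after Grimme, 1 M), above the reactant at its lowest located minimum.

One question remains: where does the count begin? Every figure so far starts from the reactant at its lowest located minimum. The left side of the reaction is a single molecule, and the path has a minimum of its own at its reactant end. Counted from there, the calculation places a barrier of 29.5 kcal/mol at ωB97M-V/def2-TZVP//B3LYP-D3(BJ)/def2-SVP in the gas phase, in electronic energy, above the minimum at the reactant end of the path.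

Where does the step lead? The path ends with a -19.4 kcal/mol reaction energy at B3LYP-D3(BJ)/def2-SVP in the gas phase, in electronic energy, between the minima at the two ends of the path. The step has a -21.8 kcal/mol reaction energy at ωB97M-V/def2-TZVP//B3LYP-D3(BJ)/def2-SVP in the gas phase, in electronic energy, between the minima at the two ends of the path.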